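`Clc1ccccc1[C:10]#[N+:3][CH-:2][C:5]1=[C:7]([CH3:9])CCC1`

What happens to this nitrile ylide when a methyl hydrogen leaves, and how high is the barrier?

Let us start with the drawing, which puts a phenyl ring with an ortho chlorine on C10 and a methyl group, C9, on C7: `Clc1ccccc1[C:10]#[N+:3][CH-:2][C:5]1=[C:7]([CH3:9])CCC1>>Clc1ccccc1/[CH:10]=[N:3]/[CH:2]=[C:5]1/CCC[C:7]1=[CH2:9]`.

The step drawn here, read from left to right, is a [1,6] shift of hydrogen from a methyl group, cis to the dipole on the far carbon of the vinyl group, to the nitrile carbon of a C-vinyl nitrile ylide, giving a 2-azatriene.

Take the reactant atom by atom. C10 carries the aryl ring and is joined by a triple bond to N3, which bears a formal positive charge. N3 is bonded to C2, a carbon with one hydrogen and a formal negative charge. C2 is attached to C5, and C5 is joined by a double bond to C7. C5 and C7 are both members of a five-membered ring, completed by three methylene groups. The hydrogen in question is H9, one of the three on C9.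

In the product the two formal charges are gone. The H9-C9 bond breaks and H9 passes to C10, where the H9-C10 bond forms. C10 then carries the former H9 and the aryl ring, and the link between C10 and N3 is drawn as a double bond. C9-C7 rises to a double bond, which leaves C9 as a methylene end outside the ring. C5-C2 rises to a double bond as well. C7-C5 drops to a single bond.

As its zero a barrier has the reactant at its lowest located minimum; all barriers rest on electronic energies from B3LYP-D3(BJ)/def2-SVP; the geometries are those optimised in the gas phase, and a solvent model enters by single-point energies on them. The barrier of this step is 14.4 kcal/mol in the gas phase, 15.1 kcal/mol in a conductor-like polarizable continuum model of acetonitrile, and the shift is +0.7 kcal/mol. In the class as counted, 166 steps, the median shift of the barrier is +1.2 kcal/mol; eight of ten lie between +0.8 kcal/mol and +1.5 kcal/mol; this step is one of the counted; it lies below that span. For a further step that belongs to this class, its barrier in the gas phase plus 1.2 kcal/mol stands for the one in the conductor-like model of acetonitrile; the margin that goes with the estimate is 0.4 kcal/mol (so far does the span reach from its median); no error of a continuum model is in that margin, only the spread of the shift. Carried out on this step, the rule gives 14.4 kcal/mol plus 1.2 kcal/mol, that is 15.6 kcal/mol; computed in the conductor-like model of acetonitrile, the barrier is 15.1 kcal/mol; the two lie 0.5 kcal/mol apart, outside the margin; with nothing added the gap would be 0.7 kcal/mol.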